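In `CC(=O)Oc1cc[c:1](-[c:7]2[n:2][o:6][c:5](=O)[o:4]2)o1>>CC(=O)Oc1cc[c:1]([N:2]=[C:7]=[O:4])o1.O=[C:5]=[O:6]`, one bond has to be made, C1-N2, and three have to be broken: C1-C7, N2-O6 and C5-O4. As drawn, from left to right, this step is a loss of carbon dioxide from a dioxazolone to an isocyanate (the Lossen type). The reactant carries a five-membered ring of C7, N2, O6, C5 and O4, joined through C7 to C1 of a second five-membered ring, and that second ring also bears the ester group. On the left of the arrow C1 is bonded to C7; on the right it is bonded to N2, and N2, C7 and O4 form a chain on C1. The atoms C5 and O6 leave as carbon dioxide, where O6-C5 rises to a double bond. In the chain, C7-O4 rises to a double bond. How high is the barrier to this change, what energy separates the two sides, and how far do these numbers differ from level to level?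

The saddle point and the minima on both sides were optimised at B3LYP-D3(BJ)/def2-SVP, and every other level named below is a single point on those geometries. Here the level is B3LYP-D3(BJ)/def2-SVP in the gas phase, energies are told in electronic energy and a barrier is measured from the reactant at its lowest located minimum, save where something else is named. On that footing the calculation finds a barrier of 39.3 kcal/mol above the reactant at its lowest located minimum, in electronic energy at B3LYP-D3(BJ)/def2-SVP in the gas phase. The step as a whole carries a -42.1 kcal/mol reaction energy between the separate, relaxed molecules of the two sides, in electronic energy at B3LYP-D3(BJ)/def2-SVP in the gas phase.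

The next level keeps the basis set and leaves out the dispersion term: B3LYP/def2-SVP. Its single point yields a barrier of 39.5 kcal/mol above the reactant at its lowest located minimum, in electronic energy at B3LYP/def2-SVP//B3LYP-D3(BJ)/def2-SVP in the gas phase. For the two sides of the step it yields a -45.3 kcal/mol reaction energy between the separate, relaxed molecules of the two sides, in electronic energy at B3LYP/def2-SVP//B3LYP-D3(BJ)/def2-SVP in the gas phase. What does the dispersion term do to the barrier? At B3LYP-D3(BJ)/def2-SVP, in electronic energy, the D3(BJ) dispersion term moves the barrier, counted from the reactant at its lowest located minimum, by 0.2 kcal/mol: the two values count as about the same.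

What does an exchange of the basis set alone give? That question leads to B3LYP-D3(BJ)/def2-TZVP. The single point there returns a barrier of 35.5 kcal/mol above the reactant at its lowest located minimum, in electronic energy at B3LYP-D3(BJ)/def2-TZVP//B3LYP-D3(BJ)/def2-SVP in the gas phase. The two sides of the step then stand at a -45.2 kcal/mol reaction energy between the separate, relaxed molecules of the two sides, in electronic energy at B3LYP-D3(BJ)/def2-TZVP//B3LYP-D3(BJ)/def2-SVP in the gas phase. With B3LYP-D3(BJ)/def2-SVP as the reference, B3LYP-D3(BJ)/def2-TZVP//B3LYP-D3(BJ)/def2-SVP gives a barrier, counted from the reactant at its lowest located minimum, that is 3.8 kcal/mol lower, in electronic energy in the gas phase.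

What remains open is the outcome with another functional, one basis set after the other, at PBE0-D3(BJ)/def2-SVP and then at PBE0-D3(BJ)/def2-TZVP. The first of these returns a barrier of 46.1 kcal/mol above the reactant at its lowest located minimum, in electronic energy at PBE0-D3(BJ)/def2-SVP//B3LYP-D3(BJ)/def2-SVP in the gas phase. For the two sides it returns a -37.0 kcal/mol reaction energy between the separate, relaxed molecules of the two sides, in electronic energy at PBE0-D3(BJ)/def2-SVP//B3LYP-D3(BJ)/def2-SVP in the gas phase. With B3LYP-D3(BJ)/def2-SVP as the reference, PBE0-D3(BJ)/def2-SVP//B3LYP-D3(BJ)/def2-SVP gives a barrier, counted from the reactant at its lowest located minimum, that is 6.8 kcal/mol higher, in electronic energy in the gas phase. The second of these returns a barrier of 43.6 kcal/mol above the reactant at its lowest located minimum, in electronic energy at PBE0-D3(BJ)/def2-TZVP//B3LYP-D3(BJ)/def2-SVP in the gas phase. For the two sides it returns a -37.3 kcal/mol reaction energy between the separate, relaxed molecules of the two sides, in electronic energy at PBE0-D3(BJ)/def2-TZVP//B3LYP-D3(BJ)/def2-SVP in the gas phase. With B3LYP-D3(BJ)/def2-SVP as the reference, PBE0-D3(BJ)/def2-TZVP//B3LYP-D3(BJ)/def2-SVP gives a barrier, counted from the reactant at its lowest located minimum, that is 4.3 kcal/mol higher, in electronic energy in the gas phase.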